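Bonds to settle for `C[C:6](C)=[S+:5][O-:2].C[C:3]#[C:4]c1ccc(Cl)cc1>>C[C:6]1(C)[S:5][O:2][C:4](c2ccc(Cl)cc2)=[C:3]1C`: C6-C3 forms, O2-C4 forms, C6-S5 drops to a single bond, C3-C4 drops to a double bond. As drawn, from left to right, this step is a 1,3-dipolar cycloaddition of a sulfine (a thiocarbonyl oxide) to an alkyne.

Take the sulfine `C[C:6](C)=[S+:5][O-:2]` on its own. It is a chain of three atoms, C6, S5 and O2. C6 is the carbon end: it carries two methyl groups and a double bond to S5, and it has no hydrogen. S5 sits in the middle and bears the formal positive charge. O2 is the terminal atom and bears the formal negative charge.

The alkyne `C[C:3]#[C:4]c1ccc(Cl)cc1` is neutral as drawn. Its triple bond C3-C4 is internal, and neither carbon bears a hydrogen: C3 carries a methyl group, and C4 carries a benzene ring with a chlorine para to the alkyne carbon.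

The two ends of the sulfine chain pair with the two alkyne carbons: C6 with the methyl-bearing C3, O2 with the aryl-bearing C4. At the saddle point the reacting atoms C6, S5, O2, C4 and C3 form a ring of five atoms. S5-O2 is drawn as a single bond on both sides of the arrow, and S5 takes no new partner. The three methyl groups and the chlorine-bearing ring keep their drawn attachments.

The product `C[C:3]1=[C:4](c2ccc(Cl)cc2)[O:2][S:5][C:6]1(C)C` has a new five-membered ring with no formal charges, closed by the new bonds C6-C3 and O2-C4. C6 is now a ring carbon with its two methyl groups, and the ring double bond C3-C4 carries the methyl group on C3 and the aryl group on C4.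

In this class two molecules meet at the saddle point; level, geometries and harmonic frequencies: B3LYP-D3(BJ)/def2-SVP, gas phase; both barriers count from the separated molecules. Vibrations keep half a quantum each even at absolute zero: the zero-point energy; its change on the way to the saddle point goes into the barrier. The barrier goes from 15.7 kcal/mol in electronic energy to 16.9 kcal/mol with zero-point energy: by +1.2 kcal/mol. In the 615 reactions counted for this class the median correction is +1.0 kcal/mol, four in five from +0.7 kcal/mol to +1.3 kcal/mol. What to try on a further reaction of the class: add 1.0 kcal/mol, allow a margin of 0.3 kcal/mol; at least four cases in five stayed inside that. Here: 16.7 kcal/mol by the sum, 16.9 kcal/mol by the calculation: 0.2 kcal/mol apart, inside the margin.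

How often such an estimate holds was counted on some computed cases of the class; for further cases it may hold less often.

A basis as small as def2-SVP describes oxidised sulfur poorly. This step's electronic barrier is better taken from ωB97M-V/def2-TZVP, which on the same geometries gives 26.1 kcal/mol.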